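A: The forecaster saw the drawn reaction `[H]/N=[CH:5]/[CH2:3][C:7](N)=O>>N=[C:5]=[CH2:3].N[CH:7]=O`, the list of bonds that change, the level and the medium. It saw no number of the calculation.

B: What do the drawings alone say?

A: The reactant `[H]/N=[CH:5]/[CH2:3][C:7](N)=O` has a methylene carbon, C3, between the imine carbon C5 and the amide carbon C7. H5 sits on C5. In the products, `N=[C:5]=[CH2:3]` and `N[CH:7]=O`, the former H5 sits on C7. C7-H5 forms, C5-H5 breaks and C3-C7 breaks. C3-C5 rises to a double bond. The reacting atoms C5, C3, C7 and H5 make a ring of four.

B: How did the forecaster argue from there to a barrier?

A: The forecaster judged a four-centred hydrogen shift coupled to carbon-carbon cleavage to be an unfavourable arrangement. It reasoned that the hydrogen would have to bridge two carbons that are not bonded to each other. The forecaster thought that the amide group would do nothing to help, because the carbonyl oxygen would not be the acceptor of H5. From all this the forecaster expected a very high barrier.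

B: And the geometry?

A: The forecaster expected C3-C7 to be well stretched at the transition state. It expected the new bond C7-H5 to be long there still, with H5 between its two carbons. The forecaster reasoned that a partly broken carbon-carbon bond should balance a partly formed bond to hydrogen, so that the transition state would be central.

B: Now the saddle point itself. Where do the atoms stand?

A: The calculation gives 1.26 Å for C7-H5 and 1.90 Å for C5-H5 and 1.65 Å for C3-C7 at the transition state.

B: I want bond orders too. Which kind?

A: Here by bond order is meant the Wiberg bond order in the IAO basis, by charge the IAO charge, at B3LYP-D3(BJ)/def2-SVP on the data set's geometries. The calculation gives a C7-H5 bond order of 0.65 at the transition state, a C5-H5 bond order of 0.16 and a C3-C7 bond order of 0.76. For the bond between the methylene and the imine carbon it gives a C3-C5 bond order of 1.15.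

B: How far has each bond changed?

A: On the hydrogen's two bonds: C7-H5 has made 74% of its change in bond order, and C5-H5 has made 83% of its change in bond order. On the carbon-carbon bond: C3-C7 has made 21% of its change in bond order. Across the set, on average the three forming and breaking bonds stand at 59% of their change in bond order.

B: Then the energies. Under which convention?

A: In what comes next, energies are given in electronic energy at B3LYP-D3/TZVP in the gas phase, unless something else is named, and a barrier is counted from the reactant as the data set optimised it on its own. Bond orders and charges are ours, at B3LYP-D3(BJ)/def2-SVP on the geometries of the RGD1 data set; the energies are that set's own, at B3LYP-D3/TZVP; the set assigned the saddle point to this reaction with a trained classifier, and it reports no path followed from it at a DFT level. The calculation gives a barrier in electronic energy at B3LYP-D3/TZVP in the gas phase (above the reactant as the data set optimised it on its own) that comes to 93.3 kcal/mol.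

B: And the two sides against each other?

A: The calculation gives a reaction energy of 26.8 kcal/mol in electronic energy at B3LYP-D3/TZVP in the gas phase (between the molecules of the two sides, each as the data set optimised it on its own). For the way back it gives a reverse barrier of 66.6 kcal/mol in electronic energy at B3LYP-D3/TZVP in the gas phase (above the separate products, each as the data set optimised it on its own).

B: Take the forecast item by item. The barrier?

A: On the barrier: the blind forecast of 72.0 kcal/mol for the barrier in electronic energy at B3LYP-D3/TZVP in the gas phase (above the reactant as the data set optimised it on its own) lies 21.3 kcal/mol under the calculated value.

B: The bond to hydrogen?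

A: On C7-H5: the blind forecast of 1.45 Å for C7-H5 at the transition state is 0.19 Å longer than the calculated value.

B: The carbon-carbon bond?

A: On C3-C7: the forecast of 2.15 Å for C3-C7 is 0.50 Å longer than the calculated value.

B: And the position of the transition state?

A: On that: the blind forecast that the transition state would be central holds: this is a central transition state.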